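We begin at the reactant end of the path, with the two partners still apart, and we put the whole change on the board: `CC(=O)[C:6](C)=[N+:1]=[N-:2].N#CC[C:9]#[CH:5]>>CC(=O)[C@@:6]1(C)[N:1]=[N:2][CH:5]=[C:9]1CC#N`. As drawn, from left to right, this step is a 1,3-dipolar cycloaddition of a diazo compound to an alkyne.

Let us take the left side slowly. In `CC(=O)[C:6](C)=[N+:1]=[N-:2]` the carbon C6 carries a methyl group and an acetyl group and is double-bonded to N1. N1 bears the formal plus charge and is double-bonded to the terminal N2, which bears the formal minus charge. In `N#CC[C:9]#[CH:5]` the triple bond runs between C9, which carries the cyanomethyl group, and the terminal C5, which carries a hydrogen.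

Now the right side. In `CC(=O)[C@@:6]1(C)[N:1]=[N:2][CH:5]=[C:9]1CC#N` we count a ring of five atoms: C6, N1, N2, C5 and C9. C6 holds its methyl and acetyl groups and has become a saturated ring carbon. Two bonds form, C6-C9 and N2-C5. C6-N1 drops to a single bond, and C9-C5 is drawn double on this side. What the drawing leaves open, we ask as we walk along the path.

We fix our terms at the board: unless something else is named, barriers are counted from the complex of the two partners and given in electronic energy, in the gas phase, at B3LYP-D3(BJ)/def2-SVP. We also note that bond orders are Wiberg bond orders in the IAO basis.

Our eyes go to the pairs C6 with C9 and N2 with C5. At 4% of the stretch of the path in which the bonds change, the electronic energy at B3LYP-D3(BJ)/def2-SVP in the gas phase is 11.4 kcal/mol above the complex of the two partners, with C6-C9 at 2.63 Å (bond order 0.06), N2-C5 at 2.49 Å (0.08).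

Where does the transition state lie? The transition state comes at 35% of the stretch of the path in which the bonds change. At that point the reacting atoms form a ring of five atoms, with the carbonyl group on C6 s-trans.

How high is the barrier? The calculation finds a 19.9 kcal/mol barrier in electronic energy above the complex of the two partners at B3LYP-D3(BJ)/def2-SVP in the gas phase. Beside it stands a 22.2 kcal/mol barrier in electronic energy above the complex of the two partners at ωB97M-V/def2-TZVP//B3LYP-D3(BJ)/def2-SVP in the gas phase.

How far have the two new bonds come at the transition state? Early or late is judged here by the bond orders: on average the two forming bonds have come 28% of their way at the transition state (early under 40%, late over 60%), which makes it early; the place on the way, in per cent of the stretch, is a second measure.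

Which of the two has come further there? N2-C5 and C6-C9 are about equally far along at the transition state.

Do C6-C9 and N2-C5 change together or one after the other? Along the path C6-C9 and N2-C5 change together. C6-C9 reaches half of its change at 51% of the stretch of the path in which the bonds change, and N2-C5 reaches half of its change at 52% of that stretch. Along the path the bonds change in one stage.

We stay with C6-C9 and N2-C5 for one more point. At 74% of the stretch of the path in which the bonds change, the electronic energy at B3LYP-D3(BJ)/def2-SVP in the gas phase is 6.5 kcal/mol below the complex of the two partners, with C6-C9 at 1.82 Å (bond order 0.78), N2-C5 at 1.78 Å (0.82).

The path goes on beyond the point at 74% of that stretch: the energy there is still 33.7 kcal/mol above the minimum at the product end of the path. The calculation gives a reaction energy that comes to -40.2 kcal/mol in electronic energy between the minima at the two ends of the path at B3LYP-D3(BJ)/def2-SVP in the gas phase.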